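Look at what has to be made in `C[C:9](C)=[S+:3][O-:2].FC(F)(F)C[C:8]#[CH:4]>>C[C:9]1(C)[S:3][O:2][C:8](CC(F)(F)F)=[CH:4]1`: two bonds form, C9-C4 and O2-C8, and each joins one molecule to the other. Every atom on the left also stays attached to the neighbours it started with.

The step drawn here, read from left to right, is a 1,3-dipolar cycloaddition of a sulfine (a thiocarbonyl oxide) to an alkyne.

Take the two molecules one at a time. In `C[C:9](C)=[S+:3][O-:2]`, C9 carries two methyl groups and a double bond to S3; S3 carries O2, and the drawing puts a positive charge on S3 and a negative charge on O2. In `FC(F)(F)C[C:8]#[CH:4]`, C4 is the alkyne carbon with the hydrogen on it, and C8 is the other alkyne carbon, which carries a methylene group with the trifluoromethyl group on that.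

Now read the right-hand side, `C[C:9]1(C)[CH:4]=[C:8](CC(F)(F)F)[O:2][S:3]1`. C9 keeps its two methyl groups and its link to S3, and it gains C4 as a new neighbour. C9-S3 drops to a single bond. C4-C8 is triple on the left and double on the right. C4 keeps its hydrogen, and C8 keeps its methylene group and now also carries O2. The drawn charges on S3 and O2 are gone. Count round the ring of the product and you get five atoms, with sulfur and oxygen side by side.

Now you need numbers, and two conventions come with them. Throughout, energies are given in electronic energy at B3LYP-D3(BJ)/def2-SVP in the gas phase and a barrier is counted from the complex of the two partners, unless something else is named. Also, the bond orders are of Wiberg's kind, in the IAO basis.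

Fix your eye on C9-C4 and O2-C8 along the path: once 1% of the stretch of the path in which the bonds change lies behind, the electronic energy at B3LYP-D3(BJ)/def2-SVP in the gas phase has come to 13.3 kcal/mol above the complex of the two partners; C9-C4 measures 2.62 Å (bond order 0.05), O2-C8 measures 2.54 Å (0.05).

Where does the transition state lie? The transition state lies at 37% of the stretch of the path in which the bonds change.

How high does it stand? The climb comes out as a barrier of 22.4 kcal/mol in electronic energy above the complex of the two partners at B3LYP-D3(BJ)/def2-SVP in the gas phase. Beside it stands a barrier of 28.0 kcal/mol in electronic energy above the complex of the two partners at ωB97M-V/def2-TZVP//B3LYP-D3(BJ)/def2-SVP in the gas phase.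

And how far have the forming bonds come at that saddle point? The two forming bonds have made 31% of their change in bond order at the transition state, on average: by that measure (under 40% early, over 60% late) it is early; where it lies on the way, in per cent of the stretch, is another measure.

The path runs in one stage.

Stay with C9-C4 and O2-C8 once more: once 51% of the stretch of the path in which the bonds change lies behind, the electronic energy at B3LYP-D3(BJ)/def2-SVP in the gas phase has come to 18.8 kcal/mol above the complex of the two partners; C9-C4 measures 2.00 Å (bond order 0.59), O2-C8 measures 2.06 Å (0.45).

The path goes on beyond the point at 51% of that stretch: the energy there is still 69.7 kcal/mol above the minimum at the product end of the path. The calculation gives a -50.9 kcal/mol reaction energy in electronic energy between the minima at the two ends of the path at B3LYP-D3(BJ)/def2-SVP in the gas phase. Oxidised sulfur needs a larger basis than def2-SVP. With the geometries unchanged, a better level, ωB97M-V/def2-TZVP, gives this step a reaction energy of -43.3 kcal/mol.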